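`[N-:5]=[N+:9]=[O:2].C1CC1[CH:3]=[CH2:1]`

Bonds to make: O2-C3 and N5-C1, in `[N-:5]=[N+:9]=[O:2].C1CC1[CH:3]=[CH2:1]>>C1CC1[C@@H:3]1[O:2][N:9]=[N:5][CH2:1]1`. The step drawn here, read from left to right, is a 1,3-dipolar cycloaddition of nitrous oxide to an alkene. Nothing is drawn as broken outright: O2-N9 drops to a single bond, and C3-C1 drops to a single bond too. Left side, nitrous oxide: an open chain of three atoms, N5 at one end with the formal minus charge, N9 in the middle with the formal plus charge, O2 at the other end. Other partner: an alkene, C1 its methylene end, C3 its other carbon, holding one hydrogen and a cyclopropyl ring. Right side, one molecule with no formal charges: a five-membered ring running C3, O2, N9, N5, C1, with one double bond, between N9 and N5. C3 is a stereocentre as drawn; C1 is a ring methylene. The geometries come from B3LYP-D3(BJ)/def2-SVP and stay the same at both levels; each reaction energy is taken between the separate, relaxed molecules of the two sides; the comparison is of electronic energies in the gas phase. For this step the calculation gives a reaction energy of -11.1 kcal/mol at M06-2X/def2-TZVP and of -12.9 kcal/mol at ωB97M-V/def2-TZVP, a shift of -1.8 kcal/mol. Within the class, over 152 counted steps, the median shift is -2.5 kcal/mol, with eight of ten between -3.0 kcal/mol and -1.8 kcal/mol; among those counted, this step lies at the upper end of that span. For a further step of this class, the estimate of the reaction energy at ωB97M-V/def2-TZVP is the value at M06-2X/def2-TZVP less 2.5 kcal/mol, give or take 0.7 kcal/mol (how far that span reaches from its median); it is the shift's spread that the margin measures: how near either level comes to the true value is another matter. For this step the rule yields -11.1 kcal/mol less 2.5 kcal/mol, that is -13.6 kcal/mol; the value computed at ωB97M-V/def2-TZVP is -12.9 kcal/mol, 0.7 kcal/mol away, inside the margin.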